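Take nothing on trust. Begin at the reactant end of the path, where every bond stands as the left side of the drawing has it: `Clc1ccc([CH:6]=[N+:9]=[N-:2])cc1.C/[CH:8]=[CH:5]/C=O>>C[C@H:8]1[N:2]=[N:9][C@@H:6](c2ccc(Cl)cc2)[C@@H:5]1C=O`.

The step drawn here, read from left to right, is a 1,3-dipolar cycloaddition of a diazo compound to an alkene.

Read the left side atom by atom. In the diazo partner, C6 carries one hydrogen and the chlorophenyl ring and is double-bonded to N9, which is double-bonded to the end atom N2. N9 bears the formal positive charge and N2 the formal negative one. In the other partner, C8 carries the methyl group, C5 carries the aldehyde group, and C5-C8 is a double bond.

Now the right side. C6 is joined to C5 and N2 is joined to C8, two bonds that form, and with them a ring of five atoms closes: C5, C6, N9, N2 and C8. C6-N9 drops to a single bond. C5-C8 drops to a single bond. The methyl group stays on C8, the aldehyde group stays on C5, the chlorophenyl ring stays on C6, and none of these three groups takes part in the new ring. The drawing shows the two ends; energies and distances between them have to come from the calculation.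

Their terms come next. The level is B3LYP-D3(BJ)/def2-SVP in the gas phase, the energies are given in electronic energy and a barrier is counted from the complex of the two partners, unless something else is named. Bond orders are Wiberg bond orders in the IAO basis and charges are IAO charges.

Take the two pairs that have to meet: how far apart are C6 and C5, and N2 and C8? At 2% of the stretch of the path in which the bonds change, the electronic energy at B3LYP-D3(BJ)/def2-SVP in the gas phase is 7.3 kcal/mol above the complex of the two partners, with C6-C5 at 2.70 Å (bond order 0.04), N2-C8 at 2.56 Å (0.07).

Keep watching C6 and N2, the two atoms of the diazo partner that take on new neighbours. Where does the transition state lie? The transition state is reached at 45% of the stretch of the path in which the bonds change. Hold the same atoms to account there, C6 with C5 and N2 with C8: at 45% of the stretch of the path in which the bonds change, the electronic energy at B3LYP-D3(BJ)/def2-SVP in the gas phase is 17.6 kcal/mol above the complex of the two partners, with C6-C5 at 2.27 Å (bond order 0.31), N2-C8 at 2.10 Å (0.39).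

How high is that barrier, at two levels? The calculation gives a 17.6 kcal/mol barrier at B3LYP-D3(BJ)/def2-SVP in the gas phase, in electronic energy, above the complex of the two partners, and beside it a 19.7 kcal/mol barrier at ωB97M-V/def2-TZVP//B3LYP-D3(BJ)/def2-SVP in the gas phase, in electronic energy, above the complex of the two partners.

Is this transition state early or late? Early or late is judged here by the bond orders: on average the two forming bonds have come 36% of their way at the transition state (early under 40%, late over 60%), which makes it early; the place on the way, in per cent of the stretch, is a second measure.

The path has a single stage.

From the point at 45% of the stretch of the path in which the bonds change, the energy has 35.2 kcal/mol yet to fall to the minimum at the product end of the path. In the calculation the whole path has a -17.6 kcal/mol reaction energy at B3LYP-D3(BJ)/def2-SVP in the gas phase, in electronic energy, between the minima at the two ends of the path. With the geometries unchanged, a better level, ωB97M-V/def2-TZVP, gives this step a reaction energy of -26.7 kcal/mol.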